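In `C[Si](C)(C)O[C-:9]([CH:7]=[CH2:3])[N+:2]#[C:4]C>>C[Si](C)(C)O[C:9]1=[CH:7][CH2:3][C:4](C)=[N:2]1`, one bond has to be made, C4-C3, which joins the terminal vinyl carbon C3 to the nitrile carbon C4, and none has to be broken outright; in the same step C7-C3 drops to a single bond, C9-C7 rises to a double bond, and the triple bond from C4 to the nitrogen becomes a double bond. The reactant is an open chain with two formal charges, negative on C9 and positive on N2. C9 bears a trimethylsilyloxy group through its oxygen, the vinyl group of C7 and C3, and N2. C4 bears a methyl group, C3 carries two hydrogens, and C7 carries one. The product is a neutral ring of five atoms, four carbons and one nitrogen. In it C3 is a saturated methylene carbon bonded to two ring carbons, and C4 is a ring carbon that keeps its methyl group and now carries the carbon-nitrogen double bond. The formal charges of the open chain are gone.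

Of this reaction's class 42 reactions are computed by us and summarised on a card (the numbers of one class's reactions, counted together); each is, as drawn, a 1,5-electrocyclisation of a C-vinyl nitrile ylide; all of them start from a C-vinyl nitrile ylide with methyl on the nitrile carbon and a second group on the carbanion carbon. A barrier counts from the minimum at the reactant end of the path; all energies are electronic, at ωB97M-V/def2-TZVP//B3LYP-D3(BJ)/def2-SVP in the gas phase. With 8.9 kcal/mol as their median, eight of ten of the card's barriers fall between 7.8 kcal/mol and 9.3 kcal/mol. On its own members, one left out at a time, the card's estimate errs by 0.4 kcal/mol on the mean and stays within two kcal/mol for 98% of them. For this reaction, left out of the count, the card says 8.9 kcal/mol. Calculated, this reaction's barrier is 7.5 kcal/mol. This reaction's barrier falls under the lower end of the span of eight of ten of the card's barriers. 1.4 kcal/mol too high: so the estimate came out, a miss larger than the card's mean error of 0.4 kcal/mol. At the saddle point, eight of ten of the card's reactions show C4-C3 at 2.41 Å to 2.47 Å; estimate 2.43 Å, calculation 2.49 Å.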